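`CC[C@@:4]1(C(F)F)[CH2:6][C:9](=O)[O:2]1`

C4 carries an ethyl group and a difluoromethyl group, and it is bonded to the ring oxygen O2 and to the methylene carbon C6. C9 is the carbonyl carbon of the lactone, joined to O2 and C6, so the atoms C4, O2, C9 and C6 form a four-membered ring. Drawn as a reaction, this ring comes apart: `CC[C@@:4]1(C(F)F)[CH2:6][C:9](=O)[O:2]1>>CC[C:4](C(F)F)=[O:2].O=[C:9]=[CH2:6]`.

As drawn, from left to right, this step is a [2+2] cycloreversion of a beta-lactone to a ketene and a carbonyl compound.

Which bonds change? C6-C4 and O2-C9 break, while C4-O2 rises to a double bond and C6-C9 rises to a double bond.

What should such a step cost? The forecaster reasoned that the whole cost would be the two broken sigma bonds, partly repaid by the two new pi bonds. It reasoned that C6-C4 would stretch first because C4 could carry positive character and C6 negative character. The forecaster judged that the ethyl group would help that polarization and that the difluoromethyl group would work against it. The two effects were expected to roughly cancel.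

Would the products lie above the reactant? The forecaster argued that ketene would be a costly cumulene and that the difluoromethyl group would weaken the ketone carbonyl. It assumed that splitting one molecule into two would gain nothing in electronic energy. The step was expected to run clearly uphill.

How high is the saddle point? Energies are given in electronic energy at ωB97M-V/def2-TZVP//B3LYP-D3(BJ)/def2-SVP in the gas phase, unless something else is named, and a barrier is counted from the reactant at its lowest located minimum. For the climb to this point, the calculation finds a barrier in electronic energy above the reactant at its lowest located minimum at ωB97M-V/def2-TZVP//B3LYP-D3(BJ)/def2-SVP in the gas phase that comes to 60.1 kcal/mol. The blind forecast of 55.0 kcal/mol for the barrier in electronic energy above the reactant at its lowest located minimum at ωB97M-V/def2-TZVP//B3LYP-D3(BJ)/def2-SVP in the gas phase was 5.1 kcal/mol too low.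

What becomes of that number when the kind of energy changes? First in the series comes a barrier in electronic energy with zero-point energy above the reactant at its lowest located minimum at ωB97M-V/def2-TZVP//B3LYP-D3(BJ)/def2-SVP in the gas phase that comes to 56.9 kcal/mol. Next stands a barrier in enthalpy above the reactant at its lowest located minimum at ωB97M-V/def2-TZVP//B3LYP-D3(BJ)/def2-SVP in the gas phase that comes to 57.4 kcal/mol. The series goes on to a barrier in free energy (harmonic, 1 atm) above the reactant at its lowest located minimum at ωB97M-V/def2-TZVP//B3LYP-D3(BJ)/def2-SVP in the gas phase that comes to 56.3 kcal/mol. Its low-mode counterpart is a barrier in free energy (low modes after Grimme, 1 atm) above the reactant at its lowest located minimum at ωB97M-V/def2-TZVP//B3LYP-D3(BJ)/def2-SVP in the gas phase that comes to 56.3 kcal/mol. The standard state of a free energy for dissolved species is the unit molar concentration, to which every species is referred. Referred to that state, the step has a barrier in free energy (harmonic, 1 M) above the reactant at its lowest located minimum at ωB97M-V/def2-TZVP//B3LYP-D3(BJ)/def2-SVP in the gas phase that comes to 56.3 kcal/mol. The series closes with a barrier in free energy (low modes after Grimme, 1 M) above the reactant at its lowest located minimum at ωB97M-V/def2-TZVP//B3LYP-D3(BJ)/def2-SVP in the gas phase that comes to 56.3 kcal/mol.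

Do other levels on the same geometries move the barrier? On the geometries optimised at B3LYP-D3(BJ)/def2-SVP, the saddle point's and those of the minima on both sides, the barrier in electronic energy above the reactant at its lowest located minimum in the gas phase comes to 56.1 kcal/mol at B3LYP-D3(BJ)/def2-SVP, 56.5 kcal/mol at B3LYP/6-31G(d), 55.6 kcal/mol at B3LYP-D3(BJ)/6-31G(d), 53.1 kcal/mol at B3LYP-D3(BJ)/def2-TZVP and 60.1 kcal/mol at ωB97M-V/def2-TZVP. Taken one at a time, going from B3LYP-D3(BJ)/def2-SVP to B3LYP/6-31G(d)//B3LYP-D3(BJ)/def2-SVP, in electronic energy in the gas phase, moves the barrier, counted from the reactant at its lowest located minimum, by 0.3 kcal/mol, which counts as about the same. Likewise, going from B3LYP-D3(BJ)/def2-SVP to B3LYP-D3(BJ)/6-31G(d)//B3LYP-D3(BJ)/def2-SVP, in electronic energy in the gas phase, moves the barrier, counted from the reactant at its lowest located minimum, by 0.6 kcal/mol, which counts as about the same. In the third comparison, going from B3LYP-D3(BJ)/def2-SVP to B3LYP-D3(BJ)/def2-TZVP//B3LYP-D3(BJ)/def2-SVP, in electronic energy in the gas phase, lowers the barrier, counted from the reactant at its lowest located minimum, by 3.1 kcal/mol.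

Where does the step lead? The step ends at a reaction energy of 28.5 kcal/mol in electronic energy between the minima at the two ends of the path at ωB97M-V/def2-TZVP//B3LYP-D3(BJ)/def2-SVP in the gas phase. Beside it stands a reaction energy of 27.0 kcal/mol in electronic energy between the minima at the two ends of the path at B3LYP-D3(BJ)/def2-SVP in the gas phase. The calculation also arrives at a reaction energy of 32.2 kcal/mol in electronic energy between the separate, relaxed molecules of the two sides at ωB97M-V/def2-TZVP//B3LYP-D3(BJ)/def2-SVP in the gas phase. The blind forecast of 27.0 kcal/mol for the reaction energy in electronic energy between the separate, relaxed molecules of the two sides at ωB97M-V/def2-TZVP//B3LYP-D3(BJ)/def2-SVP in the gas phase was 5.2 kcal/mol too low.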